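`FC(F)(F)[C:8]1=[C:5](C(F)(F)F)[C@@:7]2(c3ccc(Br)cc3)O[C@@H:3]1[CH:2]=[CH:6]2`

C8 and C5, the two carbons of one bridge, each carry a trifluoromethyl group. C7 carries a bromophenyl group and the bridging oxygen. C3 carries a hydrogen and the same oxygen. C2 and C6 form the second double bond, on the other bridge between C3 and C7.

The reaction as drawn is `FC(F)(F)[C:8]1=[C:5](C(F)(F)F)[C@@:7]2(c3ccc(Br)cc3)O[C@@H:3]1[CH:2]=[CH:6]2>>FC(F)(F)[C:8]#[C:5]C(F)(F)F.Brc1ccc(-[c:7]2o[cH:3][cH:2][cH:6]2)cc1`.

The step drawn here, read from left to right, is a retro-Diels-Alder loss of an alkyne from a 7-oxanorbornadiene to a furan.

Which bonds change? C7-C5 and C3-C8 break. C8-C5 becomes a triple bond. In the furan ring, C7-C6 and C2-C3 rise to double bonds and C6-C2 drops to a single bond.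

How high should the climb be? The forecaster pictured both breaking bonds stretching roughly in step, with no charges to separate. The forecaster reasoned that the two trifluoromethyl groups would lower the barrier. The forecaster also reasoned that such a furan adduct would fragment on heating without great difficulty.

And how far uphill should the products lie? The forecaster expected the loss of two sigma bonds for two pi bonds to be only partly repaid by the new furan ring and the release of the bicyclic frame, and it concluded that the electronic reaction energy would be clearly uphill. The forecaster thought the bromophenyl group on C7 would ease that cost through conjugation with the furan.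

Now the calculation. Barriers are counted from the reactant at its lowest located minimum; unless something else is named they are given in electronic energy, in the gas phase, at ωB97M-V/def2-TZVP//B3LYP-D3(BJ)/def2-SVP.

For the saddle point, the calculation finds a 35.6 kcal/mol barrier in electronic energy above the reactant at its lowest located minimum at ωB97M-V/def2-TZVP//B3LYP-D3(BJ)/def2-SVP in the gas phase. The blind forecast of 32.0 kcal/mol for the barrier in electronic energy above the reactant at its lowest located minimum at ωB97M-V/def2-TZVP//B3LYP-D3(BJ)/def2-SVP in the gas phase came out 3.6 kcal/mol too low.

What becomes of that figure under other kinds of energy? Zero-point energy is the vibrational energy that a molecule keeps even in its lowest vibrational state. With that term the step shows a 33.6 kcal/mol barrier in electronic energy with zero-point energy above the reactant at its lowest located minimum at ωB97M-V/def2-TZVP//B3LYP-D3(BJ)/def2-SVP in the gas phase. Enthalpy brings a 34.1 kcal/mol barrier in enthalpy above the reactant at its lowest located minimum at ωB97M-V/def2-TZVP//B3LYP-D3(BJ)/def2-SVP in the gas phase. Free energy brings a 32.9 kcal/mol barrier in free energy (harmonic, 1 atm) above the reactant at its lowest located minimum at ωB97M-V/def2-TZVP//B3LYP-D3(BJ)/def2-SVP in the gas phase. The treatment of the low modes then gives a 33.1 kcal/mol barrier in free energy (low modes after Grimme, 1 atm) above the reactant at its lowest located minimum at ωB97M-V/def2-TZVP//B3LYP-D3(BJ)/def2-SVP in the gas phase. The standard state comes next, with a 32.9 kcal/mol barrier in free energy (harmonic, 1 M) above the reactant at its lowest located minimum at ωB97M-V/def2-TZVP//B3LYP-D3(BJ)/def2-SVP in the gas phase. The same change of standard state, applied to the low-mode treatment, gives a 33.1 kcal/mol barrier in free energy (low modes after Grimme, 1 M) above the reactant at its lowest located minimum at ωB97M-V/def2-TZVP//B3LYP-D3(BJ)/def2-SVP in the gas phase.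

What do other functionals say on the same structures? On the geometries optimised at B3LYP-D3(BJ)/def2-SVP, the saddle point's and those of the minima on both sides, the barrier in electronic energy above the reactant at its lowest located minimum in the gas phase comes to 28.4 kcal/mol at B3LYP-D3(BJ)/def2-SVP, 31.2 kcal/mol at M06-2X/def2-TZVP, 34.5 kcal/mol at ωB97X-D/def2-TZVP and 35.6 kcal/mol at ωB97M-V/def2-TZVP. Set against B3LYP-D3(BJ)/def2-SVP, M06-2X/def2-TZVP//B3LYP-D3(BJ)/def2-SVP raises the barrier, counted from the reactant at its lowest located minimum, by 2.8 kcal/mol, both in electronic energy in the gas phase. Set against B3LYP-D3(BJ)/def2-SVP, ωB97X-D/def2-TZVP//B3LYP-D3(BJ)/def2-SVP raises the barrier, counted from the reactant at its lowest located minimum, by 6.2 kcal/mol, both in electronic energy in the gas phase.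

Does a continuum solvent move the saddle point? Two models of each of two solvents settle this. Going from the gas phase to a conductor-like polarizable continuum model of acetonitrile at B3LYP-D3(BJ)/def2-SVP, in electronic energy, moves the barrier, counted from the reactant at its lowest located minimum, by 0.1 kcal/mol, which counts as about the same, and going from the gas phase to the SMD (solvation model based on density) continuum model of acetonitrile at B3LYP-D3(BJ)/def2-SVP, in electronic energy, moves the barrier, counted from the reactant at its lowest located minimum, by 0.4 kcal/mol, which counts as about the same. For the second solvent, going from the gas phase to a conductor-like polarizable continuum model of toluene at B3LYP-D3(BJ)/def2-SVP, in electronic energy, moves the barrier, counted from the reactant at its lowest located minimum, by 0.1 kcal/mol, which counts as about the same, and going from the gas phase to the SMD (solvation model based on density) continuum model of toluene at B3LYP-D3(BJ)/def2-SVP, in electronic energy, moves the barrier, counted from the reactant at its lowest located minimum, by 0.3 kcal/mol, which counts as about the same.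

Where does the step lead? The geometry's own functional gives a reaction energy of 11.4 kcal/mol in electronic energy between the minima at the two ends of the path at B3LYP-D3(BJ)/def2-SVP in the gas phase. The path ends with a reaction energy of 17.5 kcal/mol in electronic energy between the minima at the two ends of the path at ωB97M-V/def2-TZVP//B3LYP-D3(BJ)/def2-SVP in the gas phase. Full separation brings a reaction energy of 23.6 kcal/mol in electronic energy between the separate, relaxed molecules of the two sides at ωB97M-V/def2-TZVP//B3LYP-D3(BJ)/def2-SVP in the gas phase. The blind forecast of 14.0 kcal/mol for the reaction energy in electronic energy between the separate, relaxed molecules of the two sides at ωB97M-V/def2-TZVP//B3LYP-D3(BJ)/def2-SVP in the gas phase came out 9.6 kcal/mol too low.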